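`C/[CH:5]=[CH:4]\OC(F)(F)F.Clc1ccc([C:7](=[O:2])[O:8][OH:1])cc1`

Let us start with what sits on the reacting atoms. The alkene carbon C4 carries the oxygen of the trifluoromethoxy group, and C5 carries a methyl group; each of the two also bears one hydrogen. In the second molecule, O1 is the terminal oxygen and holds H1. O1 is bonded to O8, O8 to the carbonyl carbon C7, and C7 to O2 and to a chlorophenyl ring. We write the step out: `C/[CH:5]=[CH:4]\OC(F)(F)F.Clc1ccc([C:7](=[O:2])[O:8][OH:1])cc1>>C[C@H:5]1[C@@H:4](OC(F)(F)F)[O:1]1.Clc1ccc([C:7]([OH:2])=[O:8])cc1`. As drawn, from left to right, this step is an epoxidation of an alkene by a peracid (the Prilezhaev reaction).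

Now we read across the arrow. C5-O1 forms and C4-O1 forms, so O1 closes a three-membered ring with C5 and C4, and C5-C4 drops to a single bond. O1-O8 breaks and O1-H1 breaks, while H1-O2 forms. On the acid side, C7-O2 drops to a single bond and O8-C7 rises to a double bond.

The saddle point and the minima on both sides are optimised at B3LYP-D3(BJ)/def2-SVP, and we keep those structures; every other level is a single point on them. So we have two questions for the board. How high is the barrier for this one saddle point at each level? And how far does each number differ from the one at the level of the optimisation?

The setting, unless another is named: electronic energy, B3LYP-D3(BJ)/def2-SVP, the gas phase; a barrier is measured from the separated molecules. The optimised saddle point comes with a barrier of 11.8 kcal/mol above the separated molecules, in electronic energy at B3LYP-D3(BJ)/def2-SVP in the gas phase. Next on the board we write a barrier of 14.1 kcal/mol above the separated molecules, in electronic energy at B3LYP/6-31G(d)//B3LYP-D3(BJ)/def2-SVP in the gas phase. Beside it goes a barrier of 13.4 kcal/mol above the separated molecules, in electronic energy at B3LYP-D3(BJ)/def2-TZVP//B3LYP-D3(BJ)/def2-SVP in the gas phase. Two levels remain. One of them brings a barrier of 25.0 kcal/mol above the separated molecules, in electronic energy at M06-2X/6-311+G(d,p)//B3LYP-D3(BJ)/def2-SVP in the gas phase. The other brings a barrier of 22.6 kcal/mol above the separated molecules, in electronic energy at ωB97M-V/def2-TZVP//B3LYP-D3(BJ)/def2-SVP in the gas phase.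

What about the two ends of the arrow, with the same levels in the same order? The calculation starts us off with a reaction energy of -51.9 kcal/mol between the separate, relaxed molecules of the two sides, in electronic energy at B3LYP-D3(BJ)/def2-SVP in the gas phase. Then we note a reaction energy of -50.3 kcal/mol between the separate, relaxed molecules of the two sides, in electronic energy at B3LYP/6-31G(d)//B3LYP-D3(BJ)/def2-SVP in the gas phase. The third entry is a reaction energy of -49.1 kcal/mol between the separate, relaxed molecules of the two sides, in electronic energy at B3LYP-D3(BJ)/def2-TZVP//B3LYP-D3(BJ)/def2-SVP in the gas phase. The fourth is a reaction energy of -58.4 kcal/mol between the separate, relaxed molecules of the two sides, in electronic energy at M06-2X/6-311+G(d,p)//B3LYP-D3(BJ)/def2-SVP in the gas phase. We close the column with a reaction energy of -54.1 kcal/mol between the separate, relaxed molecules of the two sides, in electronic energy at ωB97M-V/def2-TZVP//B3LYP-D3(BJ)/def2-SVP in the gas phase.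

Now we go back to the barriers and set each single-point level against the level of the optimisation, one at a time. For the first of them, in electronic energy in the gas phase, the change from B3LYP-D3(BJ)/def2-SVP to B3LYP/6-31G(d)//B3LYP-D3(BJ)/def2-SVP raises the barrier, counted from the separated molecules, by 2.3 kcal/mol. For the second, in electronic energy in the gas phase, the change from B3LYP-D3(BJ)/def2-SVP to B3LYP-D3(BJ)/def2-TZVP//B3LYP-D3(BJ)/def2-SVP raises the barrier, counted from the separated molecules, by 1.6 kcal/mol. Turning to the third, in electronic energy in the gas phase, the change from B3LYP-D3(BJ)/def2-SVP to M06-2X/6-311+G(d,p)//B3LYP-D3(BJ)/def2-SVP raises the barrier, counted from the separated molecules, by 13.2 kcal/mol. And for the fourth, in electronic energy in the gas phase, the change from B3LYP-D3(BJ)/def2-SVP to ωB97M-V/def2-TZVP//B3LYP-D3(BJ)/def2-SVP raises the barrier, counted from the separated molecules, by 10.8 kcal/mol.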